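The forecaster could see the drawn structures and which bonds change, and it could see no computed number. The step as drawn is `C(c1n(c2c([c:2]1[Cl:9])c(Cl)cc(C(N)=O)n2)[C@H]1CCCNC1)#CCC(C)(C#N)C.c1ccc[n-:4]1>>[n:4]1(cccc1)-[c:2]1c(C#CCC(C)(C)C#N)n([C@@H]2CNCCC2)c2c1c(cc(C(N)=O)n2)Cl.[Cl-:9]`. The substrate is a fused bicycle of a five-membered and a six-membered ring. The six-membered ring holds a ring nitrogen, a chlorine and the carboxamide group, and the five-membered ring bears an alkynyl chain on one carbon. C2 is the neighbouring ring carbon and carries Cl9, while the pyrrolide bears its formal negative charge on N4. C2-N4 forms and C2-Cl9 breaks. In the product, N4 is bonded to C2 and Cl9 stands alone as chloride. In kind, the step is an attack by an anion on a halogen-bearing aromatic carbon.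

The forecaster judged C2 a poor electrophile on an electron-rich ring. It reasoned that attack would put negative charge mainly on the neighbouring ring carbon that bears the alkynyl chain. It allowed that this charge could spread into the triple bond. The forecaster argued that the charge could not flow directly onto the ring nitrogen of the six-membered ring or onto the amide. It also reasoned that the anion would be bound to amide and amine hydrogens in the reactants, and that part of this binding would be given up at the carbon centre. The forecaster concluded that both effects would add to the barrier. It reasoned that a poorly stabilised ring would need strong engagement of the nucleophile, so that C2-N4 should be substantially formed at the transition state. C2-Cl9 was expected to be stretched beyond its normal length in that same structure, in a single displacement.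

The energies and structures were produced by a neural network potential named OrbMol v2. The measure is gas-phase electronic energy, from the complex of the two partners, if nothing else is said. Across the step, the calculation yields a reaction energy of -41.1 kcal/mol between the path's two minima, where the products remain together as one complex. The climb comes out as a barrier of 19.4 kcal/mol. The blind forecast of 28.0 kcal/mol for the barrier proved 8.6 kcal/mol too high. The barrier rests on one starting conformer.

Now the saddle point itself. GFN2-xTB provided charges and Wiberg bond orders. Between the two partners, the pyrrolide has given up charge at the transition state, and the substrate has taken up charge at the saddle point.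

For the new bond, the product has a C2-N4 distance of 1.40 Å at the product end. The optimised saddle point has a C2-N4 length of 1.93 Å at the transition state. The forecast of 1.85 Å for C2-N4 ended up 0.08 Å too short. The same structure carries a bond order of 0.41 for C2-N4.

On the side of the leaving chloride, the saddle point carries a bond order of 0.92 for C2-Cl9. The optimised structures have C2-Cl9 measuring 1.71 Å in the path's first minimum and C2-Cl9 measuring 1.77 Å at the transition state. The forecast of 2.10 Å for C2-Cl9 proved 0.33 Å too long. The potential imitates ωB97M-V with def2-TZVPD. The energy of the saddle point was lowered by three tenths of a kcal/mol, to agree with DFT on like steps.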